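In the drawn ylide `C/[N+:5]([CH2-:4])=[CH:6]\[C:1](C)=O`, N5 bears a formal positive charge and C4 a formal negative charge, while N5 also carries a methyl group and a double bond to C6. C6 carries one hydrogen and an acetyl group, joined through C1. The partner `c1coc([C:7]#[CH:9])n1` is a terminal alkyne: C9 carries hydrogen, and C7 carries an oxazole ring. The whole reaction reads `C/[N+:5]([CH2-:4])=[CH:6]\[C:1](C)=O.c1coc([C:7]#[CH:9])n1>>C[N:5]1[CH2:4][C:7](c2ncco2)=[CH:9][C@@H:6]1[C:1](C)=O`. C6-C9 and C4-C7 form, and a five-membered ring closes that holds N5, C4, C7, C9 and C6. The second reaction, `C[N+:5](=[CH2:6])[CH2-:4].c1coc([C:7]#[CH:9])n1>>C[N:5]1[CH2:6][CH:9]=[C:7](c2ncco2)[CH2:4]1`, uses the same alkyne and forms the same new bonds, but its ylide `[CH2:6]=[N+:5]([CH2-:4])C` has two hydrogens on C6. The one change, acetyl for hydrogen, therefore sits on an atom that gains a bond.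

From these structures one would expect the filled orbital of the ylide to donate into the empty orbital of the alkyne. The forecaster reasoned that the oxazole ring would make the alkyne an electron-poor partner. An acetyl group on C6 should pull density out of the ylide and lower the energy of its donor orbital. The forecaster argued that the gap to the acceptor orbital of the alkyne would widen. It thought that the acetyl group would also take up space near the forming bond. The forecaster concluded that the hydrogen member would have the lower barrier, and it guessed a size for the gap between the two.

The level is ωB97M-V/def2-TZVP//B3LYP-D3(BJ)/def2-SVP in the gas phase, the energies are given in electronic energy and a barrier is counted from the separated molecules, unless something else is named. The blind forecast that the hydrogen member would have the lower barrier holds: the barrier in electronic energy above the separated molecules at ωB97M-V/def2-TZVP//B3LYP-D3(BJ)/def2-SVP in the gas phase for the acetyl member, -0.2 kcal/mol, is higher than that for the hydrogen member, -3.9 kcal/mol. On the size of the gap, the blind forecast of 4.0 kcal/mol for the gap by which the hydrogen member would lie below the other, both barriers taken in electronic energy above the separated molecules at ωB97M-V/def2-TZVP//B3LYP-D3(BJ)/def2-SVP in the gas phase, came out 0.3 kcal/mol too large, which counts as a hit. With acetyl in place of hydrogen on C6, the barrier in electronic energy above the separated molecules at ωB97M-V/def2-TZVP//B3LYP-D3(BJ)/def2-SVP in the gas phase of the acetyl member lies 3.7 kcal/mol above that of the hydrogen member. For comparison, the barrier in electronic energy above the separated molecules at B3LYP-D3(BJ)/def2-SVP in the gas phase for the acetyl member, -2.9 kcal/mol, is higher than that for the hydrogen member, -7.1 kcal/mol.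

The transition state of the acetyl member has its non-reacting carbonyl group on C6 s-cis. The bonds to ask about are C6-C9, the new bond at the carbon that carries the change, and C4-C7, the new bond at the other end of the ylide. Charges are IAO charges and bond orders are Wiberg bond orders in the IAO basis, at B3LYP-D3(BJ)/def2-SVP. The transition state is early in both members, and the mean share of their change in bond order that the two forming bonds have made at the transition state of the hydrogen member, 13%, is smaller than that at the transition state of the acetyl member, 21%. C4-C7 and C6-C9 are about equally far along at the transition state of the acetyl member. How evenly the two bonds change is a question for both members, and the synchronicity at the transition state of the hydrogen member, 0.74, is smaller than that at the transition state of the acetyl member, 0.97. Where the step ends, the reaction energy in electronic energy between the separate, relaxed molecules of the two sides at ωB97M-V/def2-TZVP//B3LYP-D3(BJ)/def2-SVP in the gas phase for the hydrogen member, -93.7 kcal/mol, is lower than that for the acetyl member, -81.4 kcal/mol.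

The charges on the reacting carbons come next. At the alkyne terminus, the charge on C9 at the transition state of the hydrogen member, -0.20 e, and that at the transition state of the acetyl member, -0.19 e, are about the same. At the carbon that carries the change, the charge on C6 at the transition state of the acetyl member, -0.19 e, is more positive than that at the transition state of the hydrogen member, -0.31 e. At the other end of the ylide, the charge on C4 at the transition state of the acetyl member, -0.20 e, is more positive than that at the transition state of the hydrogen member, -0.30 e. Does the charge on C4 at the transition state go along with the barrier?

In this pair the lower barrier in electronic energy above the separated molecules at ωB97M-V/def2-TZVP//B3LYP-D3(BJ)/def2-SVP in the gas phase goes with the more negative charge on C4 at the transition state.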